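`Clc1ccc([NH2+:9][BH3-:5])cc1.C[N:8]=[CH2:7]`

The bonds that have to be made are H9-N8 and H5-C7, and the bonds that have to be broken are H9-N9 and B5-H5, in the reaction `Clc1ccc([NH2+:9][BH3-:5])cc1.C[N:8]=[CH2:7]>>Clc1ccc([NH:9][BH2:5])cc1.C[NH:8][CH3:7]`. As drawn, from left to right, this step is a transfer of two hydrogens from an amine borane to an imine.

Read the left side atom by atom. The amine borane has a six-membered carbon ring with a chlorine on it. Opposite the chlorine, that ring carries N9. This nitrogen bears two hydrogens, H9 among them, is bonded to B5 and has a formal plus charge. B5 bears three hydrogens, H5 among them, and has a formal minus charge. The imine has a methyl group on N8 and a methylene end at C7, with a double bond between these two atoms.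

On the right side the formal charges are gone. N9 bears one hydrogen and B5 bears two. N8 now holds the former H9, C7 holds the former H5, and C7-N8 drops to a single bond. H9 has to pass from one nitrogen to another, and H5 has to pass from boron to carbon.

The lengths to look at are H9-N8 and H9-N9 at the one hydrogen, H5-C7 and B5-H5 at the other. For the energies, here the level is B3LYP-D3(BJ)/def2-SVP in the gas phase, energies are told in electronic energy and a barrier is measured from the complex of the two partners, save where something else is named. By bond order is meant the Wiberg bond order in the IAO basis. In the calculation, the point at 3% of the stretch of the path in which the bonds change has an electronic energy at B3LYP-D3(BJ)/def2-SVP in the gas phase of 6.8 kcal/mol above the complex of the two partners, with 1.60 Å for H9-N8 (bond order 0.19), 2.38 Å for H5-C7 (0.02), 1.07 Å for H9-N9 (0.70), 1.23 Å for B5-H5 (0.95).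

Where does the transition state lie? The transition state comes at 31% of the stretch of the path in which the bonds change.

How far have the bond changes come there? Judged by how far the bond changes have come at the transition state, 38% on average (under 40% early, over 60% late), the transition state is early; the per cent of the stretch says where it lies on the way, which is another measure.

And which bonds have come further there, those at H9 or those at H5? H9-N8 is further along than B5-H5 at the transition state, and at the transition state, H5-C7 is less advanced than H9-N9.

How high does the transition state stand? The calculation finds a 16.0 kcal/mol barrier above the complex of the two partners, in electronic energy at B3LYP-D3(BJ)/def2-SVP in the gas phase. Beside this number stands a 20.3 kcal/mol barrier above the complex of the two partners, in electronic energy at ωB97M-V/def2-TZVP//B3LYP-D3(BJ)/def2-SVP in the gas phase.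

Do the four bonds change together or one after the other? Along the path H9-N9 changes before B5-H5, and along the path H5-C7 lags behind H9-N8. The path runs in one stage.

At what point of the stretch has each bond made half of its change? H9-N9 has made half of its change by 25% of the stretch of the path in which the bonds change, and H9-N8 has made half of its change by 26% of that stretch. B5-H5 has made half of its change by 61% of that stretch, and H5-C7 has made half of its change by 63% of that stretch.

Now the bonds to look at are B5-H5 and H5-C7. Along the path, the point at 75% of the stretch of the path in which the bonds change has an electronic energy at B3LYP-D3(BJ)/def2-SVP in the gas phase of 5.6 kcal/mol below the complex of the two partners, with 1.02 Å for H9-N8 (bond order 0.85), 1.25 Å for H5-C7 (0.72), 1.91 Å for H9-N9 (0.05), 1.70 Å for B5-H5 (0.21). From the point at 75% of that stretch the energy has 21.3 kcal/mol yet to fall to the minimum at the product end of the path. The calculation gives a reaction energy that comes to -26.9 kcal/mol between the minima at the two ends of the path, in electronic energy at B3LYP-D3(BJ)/def2-SVP in the gas phase.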